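What does the step `C[N+:9](C)([CH2-:7])[CH2:3][CH2:8]C1CCC1>>C[N:9](C)[CH3:7].C1CC([CH:8]=[CH2:3])C1` do to its bonds, and how high is its barrier? The nitrogen N9 of the reactant `C[N+:9](C)([CH2-:7])[CH2:3][CH2:8]C1CCC1` carries a positive formal charge and four carbon groups: two methyl groups, the methylene end C7, which carries a negative formal charge, and the methylene carbon C3. C3 is bonded to C8, and C8 bears two hydrogens, one of which is H8, and a cyclobutyl group, a four-membered ring of carbon atoms.

As drawn, from left to right, this step is an alpha',beta elimination of a free ammonium ylide over five centres, the ylide carbon taking the beta hydrogen, giving an alkene and a tertiary amine.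

In the labels, C7 is the ylide carbon, H8 is the beta hydrogen on C8, and N9 is the nitrogen of the amine. Two bonds break, H8-C8 and C3-N9. One bond forms, H8-C7. The C8-C3 bond rises to a double bond. The products are `C[N:9](C)[CH3:7]`, where N9 is a neutral nitrogen bearing three methyl groups, one of them C7 with the former H8 on it, and `[CH2:3]=[CH:8]C1CCC1`, where C3 is a terminal methylene end of the new double bond and C8 bears one hydrogen and the ring. Neither product carries a formal charge.

Harmonic frequencies, geometries and energies all come from B3LYP-D3(BJ)/def2-SVP; an ideal gas, 1 atm, 298.15 K; both barriers are heights above the reactant at its lowest located minimum; throughout this class one molecule passes through the saddle point. Zero-point energy, thermal enthalpy and entropy all change on the way up; the first two changes, and minus the temperature times the third, make the electronic barrier a free energy of activation. A barrier of 4.9 kcal/mol in free energy stands beside this step's electronic barrier of 6.8 kcal/mol: the correction is -1.9 kcal/mol. Four in five corrections among 35 counted steps of this class fall between -4.2 kcal/mol and -1.5 kcal/mol; the median is -2.9 kcal/mol; the step told here lies inside that range. The rule to carry over: electronic barrier less 2.9 kcal/mol gives the barrier in free energy, within 1.4 kcal/mol for at least four in five counted steps. 6.8 kcal/mol less 2.9 kcal/mol leaves 3.9 kcal/mol; computed: 4.9 kcal/mol; the gap, 1.0 kcal/mol, lies inside the margin. B3LYP-D3(BJ)/def2-SVP puts this step's electronic barrier too low: on the same geometries ωB97M-V/def2-TZVP gives 15.7 kcal/mol.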